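What did the forecaster think first, on seeing `CC(=O)[C@@H](C)[c:2]1[n:6][s:4][c:5](=O)[o:1]1>>CC(=O)[C@@H](C)[C:2]#[N+:6][S-:4].O=[C:5]=[O:1]`? It reasoned that the side chain on C2 should have a small influence on the barrier, with its attached carbon saturated and its effect mainly inductive. The step drawn here, read from left to right, is a loss of carbon dioxide from a 1,3,4-oxathiazol-2-one to a nitrile sulfide.

What must be read off the drawing before anything else? The ring has five atoms: C2, N6, S4, C5 and O1. C5 carries a carbonyl oxygen, and C2 carries a tertiary carbon with a methyl group and an acetyl group. Two bonds break, C2-O1 and S4-C5. O1, C5 and the carbonyl oxygen leave as carbon dioxide, and C2, N6 and S4 remain as a chain that keeps the side chain on C2.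

How hard should that be? The forecaster reasoned that this ring should give up carbon dioxide only on strong heating, and it inferred its figure for the barrier from that. And how far should each bond stretch at the saddle point? The forecaster pictured sulfur bonds as soft and long, and it concluded that S4-C5 should be the more advanced of the two. It expected C2-O1 to stretch by a smaller amount. The forecaster judged that both bonds should still be partly intact at the saddle point, and it concluded that the transition state should lie in the middle of the path.

The energy comes first, and its terms have to be fixed. Energies are given in free energy (harmonic, 1 atm) at ωB97M-V/def2-TZVP//B3LYP-D3(BJ)/def2-SVP in the gas phase, unless something else is named, and a barrier is counted from the reactant at its lowest located minimum. How high is the climb? The calculation arrives at a barrier in free energy (harmonic, 1 atm) above the reactant at its lowest located minimum at ωB97M-V/def2-TZVP//B3LYP-D3(BJ)/def2-SVP in the gas phase that comes to 36.6 kcal/mol. The blind forecast of 31.0 kcal/mol for the barrier in free energy (harmonic, 1 atm) above the reactant at its lowest located minimum at ωB97M-V/def2-TZVP//B3LYP-D3(BJ)/def2-SVP in the gas phase came out 5.6 kcal/mol too low. The step as a whole comes with a 7.7 kcal/mol reaction energy in free energy (harmonic, 1 atm) between the separate, relaxed molecules of the two sides at ωB97M-V/def2-TZVP//B3LYP-D3(BJ)/def2-SVP in the gas phase.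

Next comes the geometry, bond by bond. How far has the carbon-oxygen bond stretched? The optimised structures have C2-O1 at 1.37 Å at the reactant end of the path, then C2-O1 at 2.05 Å at the transition state. The forecast of 1.85 Å for C2-O1 came out 0.20 Å too short. And the sulfur side? Here the calculation has S4-C5 at 1.79 Å at the reactant end of the path, then S4-C5 at 2.18 Å at the transition state. The forecast of 2.35 Å for S4-C5 came out 0.17 Å too long.

What sort of point is this structure? It has a single imaginary frequency of 408i cm-1. Of the stretching of the two breaking bonds in the imaginary mode, C2-O1 makes up 64%.

The next thing to know is how the bonding has shifted, and that needs a measure. The bond orders are of Wiberg's kind, in the IAO basis and the charges are IAO charges, at B3LYP-D3(BJ)/def2-SVP. And the charges on the atoms of the two breaking bonds? The calculation has 0.34 e on S4 at the reactant end of the path, then 0.10 e on S4 at the transition state. On the carbon dioxide side it has 0.36 e on C5 at the reactant end of the path, then 0.51 e on C5 at the transition state.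

What remains of the bonds themselves? The breaking pair stands with C2-O1 with a bond order of 0.26 and S4-C5 with a bond order of 0.54. Two further bonds come into the count, with C2-N6 with a bond order of 2.28 and C5-O1 with a bond order of 1.53. C2-O1 has made 75% of its change in bond order, and S4-C5 has made 48% of its change in bond order. The forecast that S4-C5 would be the more advanced of the two does not hold. Along the path the bonds change in one stage, and along the path S4-C5 lags behind C2-O1.

How far along is the whole step? The two breaking bonds have made 62% of their change in bond order on average at the transition state. The blind forecast that the transition state would be central does not hold: the saddle point is late.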